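Let us start with what hangs on the reacting atoms in `Br[C:2]([CH:1]=[CH2:3])=[CH2:4].COC(C[CH:5]=[O:8])OC>>COC(C[C@H:5]1[CH2:3][CH:1]=[C:2](Br)[CH2:4][O:8]1)OC`. Bromine sits on C2, and C2 also carries the methylene end C4. Next door, C1 bears one hydrogen and the methylene end C3. On the other molecule, C5 is the aldehyde carbon, double-bonded to O8, and its chain runs through one methylene group to a carbon with two methoxy groups.

The step drawn here, read from left to right, is a hetero-Diels-Alder reaction of a diene with a heterodienophile.

Two bonds form, C3-C5 and C4-O8. C5-O8 drops to a single bond. C3-C1 and C2-C4 drop to single bonds, and C1-C2 rises to a double bond. The reacting atoms form a ring of six atoms at the transition state, which is exo.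

How high should the climb be? The forecaster judged a plain carbonyl to be a poor partner. It reasoned that the acetal group two carbons away would give no special help. It thought that the bromine would slightly reduce the electron density of the diene. From these structures one would expect a barrier above that of an all-carbon reaction of the same class. For the overall energy, the forecaster reasoned that two pi bonds would be traded for two sigma bonds. It expected one of the new bonds to be a strong carbon-oxygen single bond. It argued that losing the carbonyl pi bond would cost more than losing an alkene pi bond. It also expected the diene conjugation to be lost. The forecaster concluded that the step would run clearly downhill but less so than an all-carbon reaction of the same class.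

One convention goes on the board now: unless the sentence names something else, read every energy as electronic energy at ωB97M-V/def2-TZVP on geometries from B3LYP-D3(BJ)/def2-SVP in the gas phase and every barrier as measured from the separated molecules. For the saddle point, the calculation arrives at a 27.8 kcal/mol barrier in electronic energy above the separated molecules at ωB97M-V/def2-TZVP//B3LYP-D3(BJ)/def2-SVP in the gas phase. The blind forecast of 32.0 kcal/mol for the barrier in electronic energy above the separated molecules at ωB97M-V/def2-TZVP//B3LYP-D3(BJ)/def2-SVP in the gas phase proved 4.2 kcal/mol too high.

Now we walk through the kinds of energy. Zero-point energy comes next, and with it we write a 29.9 kcal/mol barrier in electronic energy with zero-point energy above the separated molecules at ωB97M-V/def2-TZVP//B3LYP-D3(BJ)/def2-SVP in the gas phase. Enthalpy brings a 29.1 kcal/mol barrier in enthalpy above the separated molecules at ωB97M-V/def2-TZVP//B3LYP-D3(BJ)/def2-SVP in the gas phase. For free energy we have a 42.6 kcal/mol barrier in free energy (harmonic, 1 atm) above the separated molecules at ωB97M-V/def2-TZVP//B3LYP-D3(BJ)/def2-SVP in the gas phase.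

The treatment of low modes after Grimme places each vibration's entropy between that of a harmonic oscillator and that of a free rotor, the softer the vibration the closer to the rotor, while zero-point energy and enthalpy stay harmonic. Treating the low modes this way, we write a 43.9 kcal/mol barrier in free energy (low modes after Grimme, 1 atm) above the separated molecules at ωB97M-V/def2-TZVP//B3LYP-D3(BJ)/def2-SVP in the gas phase.

Then we change the standard state. The harmonic treatment brings a 40.7 kcal/mol barrier in free energy (harmonic, 1 M) above the separated molecules at ωB97M-V/def2-TZVP//B3LYP-D3(BJ)/def2-SVP in the gas phase. The Grimme treatment brings a 42.1 kcal/mol barrier in free energy (low modes after Grimme, 1 M) above the separated molecules at ωB97M-V/def2-TZVP//B3LYP-D3(BJ)/def2-SVP in the gas phase.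

Where does the step lead? We begin with a reaction energy that comes to -26.6 kcal/mol in electronic energy between the minima at the two ends of the path at B3LYP-D3(BJ)/def2-SVP in the gas phase. Next we have a reaction energy that comes to -28.3 kcal/mol in electronic energy between the minima at the two ends of the path at ωB97M-V/def2-TZVP//B3LYP-D3(BJ)/def2-SVP in the gas phase. The calculation also gives a reaction energy that comes to -30.0 kcal/mol in electronic energy between the separate, relaxed molecules of the two sides at ωB97M-V/def2-TZVP//B3LYP-D3(BJ)/def2-SVP in the gas phase. The blind forecast of -21.0 kcal/mol for the reaction energy in electronic energy between the separate, relaxed molecules of the two sides at ωB97M-V/def2-TZVP//B3LYP-D3(BJ)/def2-SVP in the gas phase proved 9.0 kcal/mol too high.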